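Two bonds are to be made in `C/[N:8]=[CH:2]/C.C/[N:9]=[CH:1]/O>>C[N:9]1[CH:1](O)[N:8](C)[CH:2]1C`: C1-N8 forms and N9-C2 forms. Nothing is to be broken outright in this step: C1-N9 drops to a single bond and C2-N8 drops to a single bond. Steps of two public data sets, computed anew, with the same pattern of forming, breaking and order-changing bonds between the same elements make up its class.

What does each molecule bring? `C/[CH:2]=[N:8]/C` is an imine: its double bond joins C2 to N8, C2 carries a methyl group and one hydrogen, and N8 carries a methyl group. `C/[N:9]=[CH:1]/O` also has a carbon-nitrogen double bond, joining C1 to N9. Here C1 carries a hydroxy group and one hydrogen, and N9 carries a methyl group. Neither molecule has a formal charge.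

Which atom meets which? Each carbon of a double bond goes to the nitrogen of the other molecule: C1 to N8, and C2 to N9. The pairing is carbon to nitrogen twice; no carbon-carbon bond and no nitrogen-nitrogen bond forms. At the saddle point the reacting atoms C1, N8, C2 and N9 form a ring of four atoms.

Does anything else move? As drawn, no hydrogen changes its atom. The hydroxy group remains on C1, the hydrogens remain on C1 and C2, and the three methyl groups keep their places on C2, N8 and N9.

What is new in `C[CH:2]1[N:9](C)[CH:1](O)[N:8]1C`? The two molecules are now one, and the new bonds close a four-membered ring in which carbon and nitrogen alternate. C1 now bears the hydroxy group, a hydrogen and the two ring nitrogens N8 and N9. C2 bears its methyl group, a hydrogen and the same two nitrogens. N8 and N9 each bear a methyl group and the two ring carbons, all through single bonds.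

Counted from the separated molecules: electronic energies, gas phase, geometries from B3LYP-D3(BJ)/def2-SVP throughout. 63.3 kcal/mol at B3LYP/def2-SVP, 56.1 kcal/mol at B3LYP-D3(BJ)/def2-SVP: this step's barrier moves by -7.2 kcal/mol between the two. The class's own record, 31 steps computed alike: a median move of -6.5 kcal/mol, eight of ten from -6.9 kcal/mol to -5.5 kcal/mol: this step lies under the lower end of that span. A next step of this class computed alike: its barrier at B3LYP/def2-SVP plus the class's median, give or take 1.0 kcal/mol, is what to expect at B3LYP-D3(BJ)/def2-SVP: it held in eight of ten or more of these steps. This step's own sum, 56.8 kcal/mol, misses its barrier at B3LYP-D3(BJ)/def2-SVP by 0.7 kcal/mol: within the allowance; that allowance is the span's longer side: a step can lie beyond the nearer end of the span and within the allowance; without the median added the miss is 7.2 kcal/mol; this step is one of the 31 steps counted.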